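Notes to self on the allyl vinyl ether with the acetamido group. The forecaster could see the two drawn structures, the list of bonds that change, and the request for a boat; it could see no energy, no length and no bond order. The starting material is `CC(=O)N/[CH:7]=[CH:1]\[O:5][CH2:2][CH:8]=[CH2:6]` and the product is `CC(=O)N[C@@H:7]([CH2:6][CH:8]=[CH2:2])[CH:1]=[O:5]`.

What the drawings say by themselves. O5 links the enol carbon C1 to the allylic methylene C2. The acetamido nitrogen sits on C7, the other carbon of the enol double bond. C6 is the unsubstituted end of the allyl group. In the step C7-C6 forms and O5-C2 breaks. C1-O5 rises to a double bond, so the enol ether becomes an aldehyde. C2-C8 rises to a double bond as well. C7-C1 drops to a single bond, and C8-C6 drops to a single bond. The six reacting atoms make a ring at the saddle point, and the shape asked for is the boat.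

Now the forecaster's route to its guesses. The forecaster reasoned that the nitrogen on C7 should push electron density into the vinyl part, and it thought that the amide carbonyl would temper this. It expected a somewhat smaller barrier than for the unsubstituted parent for that reason. The forecaster argued that the boat would cost extra over the chair through eclipsing and the contact between the two ends, and it expected that this penalty would outweigh the saving from the nitrogen. For the geometry it expected a long forming carbon-carbon distance and a carbon-oxygen bond already stretched. The forecaster judged that both bonds would be about midway in their change, and it assumed a fairly symmetric energy profile, so that the transition state should be central.

On to the calculation, geometry first. For reference, the ether bond starts as O5-C2 measuring 1.42 Å at the reactant end of the path, and the new bond ends as C7-C6 measuring 1.54 Å at the product end of the path. The optimised saddle point has C7-C6 measuring 2.60 Å at the transition state. For this carbon-carbon distance, the forecast of 2.30 Å for C7-C6 was 0.30 Å too short. The breaking bond appears there as O5-C2 measuring 2.11 Å. The forecast of 1.95 Å for O5-C2 was 0.16 Å too short.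

How far has each bond come? A convention is needed before that: the charges are IAO charges and the bond orders are of Wiberg's kind, in the IAO basis, at B3LYP-D3(BJ)/def2-SVP. On the forming side, C7-C6 has covered 21% of the way to its product bond order at the transition state; on the breaking side, O5-C2 has covered 66% of the way to its product bond order. The forecaster had put both bonds about midway, but C7-C6 falls short of that and O5-C2 is past it. As for the pair, the two forming and breaking bonds have made 44% of their change in bond order on average. Concerning the position along the path: the blind forecast that the transition state would be central holds: this is a central transition state. One further note on the course of the step: the path runs in one stage.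

The four bonds of the ring that only change their order also have values. The calculation finds C1-O5 with a bond order of 1.43 at the transition state and C2-C8 with a bond order of 1.43. The two former double bonds come out as C7-C1 with a bond order of 1.42 and C8-C6 with a bond order of 1.56.

Energies come last, and they need their convention too: the level is ωB97M-V/def2-TZVP//B3LYP-D3(BJ)/def2-SVP in the gas phase and the energies are given in electronic energy, unless something else is named; a barrier is counted from the reactant at its lowest located minimum. Across the whole step the computed result is a reaction energy of -18.4 kcal/mol in electronic energy between the separate, relaxed molecules of the two sides at ωB97M-V/def2-TZVP//B3LYP-D3(BJ)/def2-SVP in the gas phase. The climb to the boat saddle point comes out as a barrier of 33.9 kcal/mol in electronic energy above the reactant at its lowest located minimum at ωB97M-V/def2-TZVP//B3LYP-D3(BJ)/def2-SVP in the gas phase. Set against that number, the blind forecast of 32.0 kcal/mol for the barrier in electronic energy above the reactant at its lowest located minimum at ωB97M-V/def2-TZVP//B3LYP-D3(BJ)/def2-SVP in the gas phase was 1.9 kcal/mol too low, which counts as a hit.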